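`C/N=[C:8](\C)[N+:3]([NH-:7])=[C:6](C)C`

Two methyl groups sit on C6 and one on C8, and N7, which carries a negative formal charge and one hydrogen, sits on the positively charged N3, in the reaction `C/N=[C:8](\C)[N+:3]([NH-:7])=[C:6](C)C>>C/N=[C:8](\C)[NH:7][N:3]=[C:6](C)C`. The bonds that change in this step: a carbon-nitrogen bond forms and a carbon-nitrogen bond breaks; the members of its class, steps that start from one molecule, drawn from two public data sets and recomputed here, share this pattern. For the class it counts which bonds change and which of them share an atom, nothing else in the molecule; no member has more than 9 non-hydrogen atoms. The reactant is one open-chain molecule, and the product is an isomer of it. N3 is bonded to C8 and N7 by single bonds and to C6 by a double bond, which gives it three neighbours. C8 and N7 are both neighbours of N3, and no bond joins them in the reactant: the three atoms make a chain with N3 at its centre. Beside its methyl group, C8 bears a double bond to a further nitrogen with a methyl group of its own, and this whole unit is the one that changes its point of attachment. In this step N7-C8 forms and C8-N3 breaks. What is new in the product is the N7-C8 bond: N7 now bears C8, N3 and its hydrogen, and N3 now has two neighbours, N7 and C6. The product carries no formal charge at any atom. Both barriers count from the minimum at the reactant end of the path, at B3LYP-D3(BJ)/def2-SVP, with geometries and harmonic frequencies of that level, as an ideal gas at 298.15 K and 1 atm; in this class one molecule passes through the saddle point. To reach a free energy of activation the electronic barrier is corrected for zero-point energy, for thermal enthalpy and, through minus the temperature times its change, for entropy. This step's barrier goes from 29.8 kcal/mol in electronic energy to 28.9 kcal/mol in free energy: by -0.9 kcal/mol. Among 49 steps of this class the correction runs from -3.2 kcal/mol to -1.0 kcal/mol in four cases of five, with -1.8 kcal/mol as its median; the step told here lies over that range. An estimate for a further step of the class: its electronic barrier with 1.8 kcal/mol taken off, give or take 1.4 kcal/mol; at least four counted steps in five bear that out. What the median correction gives here, 28.0 kcal/mol, misses the computed 28.9 kcal/mol by 0.9 kcal/mol: inside the margin; the margin is the longer of that range's two sides from the median, so a step beyond the end nearer the median can still lie inside it.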